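What could the forecaster see? The two drawn molecules, the bonds that change, the method and the question. No energy, no length, no bond order. I start from the same place.

I name the players. Here partner A is `[CH2:5]=[CH:9]C`, which bears C5, H9, H5 and C9, and partner B is `[NH:1]=[C:2]=O`, which bears N1 and C2. I read the drawing. C9 and C5 are the two carbons of the double bond. C9 carries a methyl group and H9. C5 carries H5. On the other molecule N1 is doubly bonded to C2, and C2 is doubly bonded to oxygen. Now the changes. C9-H9 breaks. C5-H5 breaks. C2-H9 forms. N1-H5 forms. Two hydrogens cross from one molecule to the other. I count the atoms involved: C9, H9, C2, N1, H5, C5. The reacting atoms form a ring of six at the transition state. The products are `C#CC` and `NC=O`.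

Now the forecast. The forecaster pictured a cyclic hand-over of both hydrogens with nothing ionic in it. The forecaster reasoned that taking two hydrogens off an alkene would cost more than the acceptor pays back. It reasoned that the new bonds in the amide would not make up for the triple bond. The step was therefore expected to cost energy. From that the forecaster inferred that the transition state would be late. The forecaster argued that such a transfer should be difficult in itself, since four single bonds and two pi bonds would have to reorganise at once. It thought that the energy cost of the step would add to the barrier. For the geometry the forecaster concluded that C9-H9 should be stretched a good way. It expected N1-H5 to be close to its final length already.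

Now the calculated geometry. I take the breaking bond at the methyl-bearing carbon. It starts from a C9-H9 distance of 1.10 Å at the reactant end of the path. The optimised saddle point has a C9-H9 distance of 1.35 Å at the transition state. On this length, the forecast of 1.42 Å for C9-H9 came out 0.07 Å too long, which counts as a hit. I move to the nitrogen. The same structure shows an N1-H5 distance of 1.21 Å, on its way to an N1-H5 distance of 1.02 Å at the product end of the path. The blind forecast of 1.30 Å for N1-H5 at the transition state came out 0.09 Å too long, which counts as a hit.

How far have the bonds come? A convention is needed here: charges are IAO charges and bond orders are Wiberg bond orders in the IAO basis, at B3LYP-D3(BJ)/def2-SVP. By that measure, C9-H9 stands at 53% of its change in bond order at the transition state, and N1-H5 stands at 61% of its change in bond order. Over the whole set, the four forming and breaking bonds have made 58% of their change in bond order on average. As to where the saddle point lies, the blind forecast that the transition state would be late does not hold: this is a central transition state.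

That leaves the energy. The convention for it: the level is ωB97M-V/def2-TZVP//B3LYP-D3(BJ)/def2-SVP in the gas phase and the energies are given in electronic energy, unless something else is named; a barrier is counted from the separated molecules. The step ends with a reaction energy in electronic energy between the separate, relaxed molecules of the two sides at ωB97M-V/def2-TZVP//B3LYP-D3(BJ)/def2-SVP in the gas phase that comes to 23.4 kcal/mol. For the climb the calculation finds a barrier of 74.8 kcal/mol in electronic energy above the separated molecules at ωB97M-V/def2-TZVP//B3LYP-D3(BJ)/def2-SVP in the gas phase. Concerning that height, the blind forecast of 52.0 kcal/mol for the barrier in electronic energy above the separated molecules at ωB97M-V/def2-TZVP//B3LYP-D3(BJ)/def2-SVP in the gas phase came out 22.8 kcal/mol too low.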